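Start with the two drawings, and keep your eye on the groups. Here is the 4-fluorophenyl member: `Fc1ccc([C:7]([CH:1]=[CH2:9])=[CH2:2])cc1.FC[CH:4]=[O:8]>>FC[C@@H:4]1[CH2:9][CH:1]=[C:7](c2ccc(F)cc2)[CH2:2][O:8]1`. And here is the bromo member: `Br[C:7]([CH:1]=[CH2:9])=[CH2:2].FC[CH:4]=[O:8]>>FC[C@@H:4]1[CH2:9][CH:1]=[C:7](Br)[CH2:2][O:8]1`. What happens in both? A diene meets the same aldehyde, whose carbon C4 carries a fluorine-bearing methylene group. Two bonds form, C9-C4 and C2-O8, and the product holds a ring of six atoms.

What has been changed? One group, on C7: a bromine atom in one member, a 4-fluorophenyl ring in the other. Where does it sit? C7 forms neither new bond. It is joined directly to C2, where the bond to O8 forms, and to C1. C9, the other end of the diene, lies two bonds away from C7.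

So you have questions to put. What does this one change do to the barrier? Does it touch C2-O8, right next to the group? Does it reach C9-C4, at the other end of the diene?

Take the energy to begin with. For the energies in this case, the setting, unless another is named: electronic energy, ωB97M-V/def2-TZVP//B3LYP-D3(BJ)/def2-SVP, the gas phase, with a barrier measured from the separated molecules. Each member's transition state is the exo one; the endo paths are not compared here. As for the barrier itself, going from the bromo member to the 4-fluorophenyl member lowers the barrier in electronic energy above the separated molecules at ωB97M-V/def2-TZVP//B3LYP-D3(BJ)/def2-SVP in the gas phase by 2.2 kcal/mol, from 25.3 kcal/mol to 23.1 kcal/mol.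

Now open up the two transition states. For the bonds and atoms you are about to meet, the bond orders are of Wiberg's kind, in the IAO basis and the charges are IAO charges, at B3LYP-D3(BJ)/def2-SVP. You begin at C2-O8, beside the changed group, and then move on to C9-C4. How long is each bond at the saddle point, and what charge sits on the four atoms they join? In the calculation, the two members are about the same in the C9-C4 distance, the C2-O8 distance, the charge on C9, the charge on C2, the charge on C4 and the charge on O8, all at the transition state.

Where, then, does each saddle point stand on its path? Here the two members get a description each: the transition state of the bromo member is central, while the transition state of the 4-fluorophenyl member is early.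

And where does the step end? Once the ring has closed, the reaction energy in electronic energy between the separate, relaxed molecules of the two sides at ωB97M-V/def2-TZVP//B3LYP-D3(BJ)/def2-SVP in the gas phase for the bromo member, -30.8 kcal/mol, and that for the 4-fluorophenyl member, -30.9 kcal/mol, are about the same.

One more thing for you to weigh: how much does the effect on the barrier hang on the level? Go to the level of the geometries and compare for yourself: the barrier in electronic energy above the separated molecules at B3LYP-D3(BJ)/def2-SVP in the gas phase for the bromo member, 19.2 kcal/mol, is higher than that for the 4-fluorophenyl member, 16.5 kcal/mol.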